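Which bonds change in the step `Clc1ccc([CH:6]=[N+:2]=[N-:5])cc1.FC(F)(F)[C:8]#[CH:9]>>FC(F)(F)[C:8]1=[CH:9][C@H:6](c2ccc(Cl)cc2)[N:2]=[N:5]1`, and how high is its barrier? As drawn, C6 of the diazo compound bears one hydrogen and a phenyl ring with a chlorine para to the point of attachment, and a double bond joins it to N2, which carries the formal positive charge. N2 is joined in turn to the terminal N5, which carries the formal negative charge and bears no other group. In the alkyne, C8 bears the trifluoromethyl group, C9 bears one hydrogen, and a triple bond joins the two carbons.

The step drawn here, read from left to right, is a 1,3-dipolar cycloaddition of a diazo compound to an alkyne.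

The chain of C6, N2 and N5 is bonded to the alkyne at both of its ends. C6-C9 forms, linking the carbon with the aryl ring to the alkyne carbon with the hydrogen. N5-C8 forms, linking the terminal nitrogen to the alkyne carbon with the trifluoromethyl group. C6-N2 drops to a single bond, and C8-C9 drops to a double bond. At the saddle point, the reacting atoms C6, N2, N5, C8 and C9 form a ring of five atoms.

New in the product is a five-membered ring of three carbons and two nitrogens, with no formal charges. C6 is now a stereocentre bearing hydrogen and the aryl ring within that ring, and C8 bears the trifluoromethyl group beside its new bond to N5.

Barriers from the separated molecules, in electronic energy, in the gas phase, on geometries optimised at B3LYP-D3(BJ)/def2-SVP. The barrier of this step: 8.7 kcal/mol at B3LYP-D3(BJ)/def2-SVP; 11.5 kcal/mol at ωB97M-V/def2-TZVP; the move, +2.8 kcal/mol. Eight of ten of the 226 steps of its class computed alike show a move between +2.8 kcal/mol and +6.4 kcal/mol, with a median of +3.7 kcal/mol: this step lies at the lower edge of that span. Add the class's median to a barrier at B3LYP-D3(BJ)/def2-SVP: in eight of ten or more of these steps the sum lay within 2.7 kcal/mol of the barrier at ωB97M-V/def2-TZVP; on a next step of the class allow for as much. On this step itself 8.7 kcal/mol with the median added gives 12.4 kcal/mol, 0.9 kcal/mol from the 11.5 kcal/mol at ωB97M-V/def2-TZVP: within that allowance.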